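How close can somebody get to this loss of carbon dioxide from the ring `O=C1CC=C(C2CC2)CO1` by reasoning from the structures alone?

Let us take it slowly, and begin with what the forecaster could see, and what not. It could see the labelled reactant, `O=[C:8]1[CH2:6][CH:7]=[C:5](C2CC2)[CH2:2][O:9]1`, and the two products, carbon dioxide `O=C=O` and the diene `C=CC(=C)C1CC1`. It could also see which bonds change, along with the level and the medium of the calculation. It could see no number from the calculation at all.

Look at the drawing the same way. The ring has six atoms: C8, C6, C7, C5, C2 and O9. C8 carries the carbonyl oxygen, C5 carries the cyclopropyl group, and C5 and C7 share the double bond of the ring. Two bonds must break, C6-C8 and C2-O9, and these are the two bonds that tie the carbon dioxide fragment into the ring. C6-C7, C5-C2 and O9-C8 each rise to a double bond, and C7-C5 drops to a single bond.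

Now follow the forecaster. The forecaster judged C2-O9 to be the weaker and more polar of the two breaking bonds. It thought the oxygen lone pairs would lean toward the new bond to C8. It expected C2-O9 to be somewhat longer than C6-C8 at the transition state. Both bonds should be stretched at that point and still short of full separation.

On the barrier, the forecaster reasoned that the cyclopropyl group on C5 would donate slightly into the developing diene. The forecaster expected that to lower the barrier a little. It reasoned that a loss of carbon dioxide like this one would need elevated temperature, and it judged the barrier from that. On the look of the transition state, the forecaster reasoned that the new bond to oxygen in carbon dioxide would roughly pay for the two broken single bonds and the lost ring. It concluded that the transition state should sit near the middle of the path.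

Now we can turn to the calculation. Begin with the saddle point, which has a single imaginary frequency of 563i cm-1. In that mode, C6-C8 makes up 63% of the stretching of the two breaking bonds in the imaginary mode, and C2-O9 makes up 37% of the stretching of the two breaking bonds in the imaginary mode. The path has a single stage.

Take the breaking bond at the carbonyl carbon, where the optimised structures have a C6-C8 distance of 1.52 Å at the reactant end of the path and a C6-C8 distance of 1.78 Å at the transition state. The forecast of 2.15 Å for C6-C8 was 0.37 Å too long. The other breaking bond starts with a C2-O9 distance of 1.43 Å at the reactant end of the path and then reaches a C2-O9 distance of 2.18 Å at the transition state. The forecast of 2.25 Å for C2-O9 was 0.07 Å too long, which counts as a hit.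

For the next question, by bond order is meant the Wiberg bond order in the IAO basis, by charge the IAO charge, at B3LYP-D3(BJ)/def2-SVP. How far has each breaking bond come at the saddle point? The computed structure has a bond order of 0.60 for C6-C8 at the transition state and a bond order of 0.29 for C2-O9. Around the rest of the ring stand a bond order of 1.31 for C6-C7, a bond order of 1.46 for C5-C2 and a bond order of 1.52 for O9-C8. The double bond of the drawn ring shows a bond order of 1.38 for C7-C5. Expressed as progress, C6-C8 has made 37% of its change in bond order, and C2-O9 has made 70% of its change in bond order. On average the two breaking bonds stand at 53% of their change in bond order. The blind forecast that the transition state would be central holds: the transition state is central.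

The charges are worth a look as well. The ring oxygen carries -0.33 e on O9 at the reactant end of the path and -0.43 e on O9 at the transition state. The carbonyl carbon carries 0.52 e on C8 at the reactant end of the path and 0.53 e on C8 at the transition state.

That leaves the energies. Here the level is ωB97M-V/def2-TZVP//B3LYP-D3(BJ)/def2-SVP in the gas phase and the energies are given in electronic energy, unless something else is named; a barrier is counted from the minimum at the reactant end of the path. The step as a whole comes out at a 0.8 kcal/mol reaction energy in electronic energy between the minima at the two ends of the path at ωB97M-V/def2-TZVP//B3LYP-D3(BJ)/def2-SVP in the gas phase. The climb itself comes to a 46.9 kcal/mol barrier in electronic energy above the minimum at the reactant end of the path at ωB97M-V/def2-TZVP//B3LYP-D3(BJ)/def2-SVP in the gas phase. The blind forecast of 45.0 kcal/mol for the barrier in electronic energy above the minimum at the reactant end of the path at ωB97M-V/def2-TZVP//B3LYP-D3(BJ)/def2-SVP in the gas phase was 1.9 kcal/mol too low, which counts as a hit.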